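`CC[C:2]#[N+:7][CH2-:9].C[C:6](C)=[CH:4]OC(F)(F)F`

One group changes between these two reactions, and only one: the substituent on C4 is trifluoromethoxy in one member and trifluoroacetyl in the other. Drawn with labels, the trifluoromethoxy member is `CC[C:2]#[N+:7][CH2-:9].C[C:6](C)=[CH:4]OC(F)(F)F>>CC[C:2]1=[N:7][CH2:9][C@@H:4](OC(F)(F)F)[C:6]1(C)C`, and the trifluoroacetyl member is `CC[C:2]#[N+:7][CH2-:9].C[C:6](C)=[CH:4]C(=O)C(F)(F)F>>CC[C:2]1=[N:7][CH2:9][C@H:4](C(=O)C(F)(F)F)[C:6]1(C)C`. The other reactant, `[CH2-][N+]#CCC`, is shared by both.

Reading the drawing: C2 and C9 are the two carbons on either side of N7, and C6 and C4 are the two carbons of the double bond, with two methyl groups on C6 and a hydrogen plus the varied group on C4. C2-C6 forms, C9-C4 forms, C2-N7 drops from a triple to a double bond, and C6-C4 drops to a single bond. Both products hold a five-membered ring with one nitrogen in it. C4 is an atom that gains a bond. The varied group is attached directly to a reacting atom.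

Open questions for myself. What does swapping the group do to the barrier? At each transition state, how do the two new bonds stand against each other, with the group at one of them and two methyl groups at the other? And what happens on the atoms that are bonding, C4 above all?

Start with the energy. Note to self: read every energy as electronic energy at ωB97M-V/def2-TZVP on geometries from B3LYP-D3(BJ)/def2-SVP in the gas phase unless the sentence names something else, and every barrier as measured from the separated molecules. On the barrier itself, going from the trifluoroacetyl member to the trifluoromethoxy member raises the barrier in electronic energy above the separated molecules at ωB97M-V/def2-TZVP//B3LYP-D3(BJ)/def2-SVP in the gas phase by 11.0 kcal/mol, from -2.6 kcal/mol to 8.4 kcal/mol.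

Now each transition state, one member at a time. Convention for what comes next: by bond order is meant the Wiberg bond order in the IAO basis, by charge the IAO charge, at B3LYP-D3(BJ)/def2-SVP. The group sits on C4, and the bond to ask about is C9-C4. How does it stand against C2-C6 with trifluoroacetyl on C4? At the transition state of the trifluoroacetyl member, C2-C6 is further along than C9-C4. And with trifluoromethoxy on C4? At the transition state of the trifluoromethoxy member, C2-C6 and C9-C4 are about equally far along.

Where do these points lie along the path? The transition state is early in both members. How far have the forming bonds come across the pair? The mean share of their change in bond order that the two forming bonds have made at the transition state of the trifluoroacetyl member, 17%, is smaller than that at the transition state of the trifluoromethoxy member, 25%. How evenly do they change? The synchronicity at the transition state of the trifluoroacetyl member, 0.53, is smaller than that at the transition state of the trifluoromethoxy member, 0.98. And where does the step end? The reaction energy in electronic energy between the separate, relaxed molecules of the two sides at ωB97M-V/def2-TZVP//B3LYP-D3(BJ)/def2-SVP in the gas phase for the trifluoroacetyl member, -73.2 kcal/mol, is higher than that for the trifluoromethoxy member, -77.6 kcal/mol.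

Then the charges, atom by atom, starting from the group. At the carbon carrying the varied group, the charge on C4 at the transition state of the trifluoroacetyl member, -0.27 e, is more negative than that at the transition state of the trifluoromethoxy member, -0.04 e. At the carbon that joins it in the new ring, the charge on C9 at the transition state of the trifluoroacetyl member, -0.23 e, and that at the transition state of the trifluoromethoxy member, -0.24 e, are about the same. At the other carbon of the double bond, the one with the two methyl groups, the charge on C6 at the transition state of the trifluoroacetyl member, 0.10 e, is more positive than that at the transition state of the trifluoromethoxy member, 0.01 e.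

Does the charge on C6 go along with the barrier in this pair?

In this pair the lower barrier in electronic energy above the separated molecules at ωB97M-V/def2-TZVP//B3LYP-D3(BJ)/def2-SVP in the gas phase goes with the more positive charge on C6 at the transition state.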